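Every bond stays in place across this step, and both stereocentres of the chain keep their configuration: `[C@@H](CO)([C@@:4](O)(c1ccccc1)[CH:3]1[CH2:7][CH2:5][CH2:1][CH2:2][CH2:6]1)C#CCN(C)C`. The source of both energies and geometries is OrbMol v2, which is a neural network potential. The drawing carries a saturated carbocycle, C3-C6-C2-C1-C5-C7, in which every atom except C3 is a methylene group. C6 and C7 flank C3 within the ring, and C1 lies opposite it. C3 holds the ring's only substituent, the carbon C4, which bears a hydroxyl group, a phenyl ring and the rest of the chain. That chain runs through a carbon with a hydroxymethyl group and then an alkyne, and it ends in a methylene capped by a dimethylamino group. The motion is a cyclohexane ring passing out of its chair. The ring is the moving part, while the phenyl ring, the alkyne and the amine ride along on C4.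

The drawing leaves several matters open. Does C4 point axial or equatorial at the outset? Which ring shape lies beyond the saddle point? Does the total pucker stay the same on the way up? How far above the start do the saddle point and the second minimum lie?

C4 on C3 is equatorial in the starting chair. A chair lies at the start and a twist-boat at the end. The total pucker of the ring goes from 0.58 Å in the chair to 0.58 Å at the transition state and to 0.78 Å in the twist-boat. The potential was trained to match ωB97M-V/def2-TZVPD. The energies take the three geometries as they stand. The scale is gas-phase electronic energy, from the starting minimum. The route crosses a saddle point 10.8 kcal/mol above the start. The barrier belongs to a single starting conformer. The twist-boat is held by 5.6 kcal/mol for the reverse step. The second minimum sits 5.2 kcal/mol above the first. Other ways out of this chair, and the other chair, were not computed.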